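I start with the ring of reacting atoms in this step, `CS(=O)(=O)[C:3]([CH:6]=[CH2:4])=[CH2:2].C[C:5](C(=O)C(F)(F)F)=[CH2:1]>>CS(=O)(=O)[C:3]1=[CH:6][CH2:4][CH2:1][C@@:5](C)(C(=O)C(F)(F)F)[CH2:2]1`: at the saddle point it holds six atoms, C1 to C6.

As drawn, from left to right, this step is a Diels-Alder reaction.

I read the structures now. One molecule has the double bonds C3-C2 and C4-C6, joined through C6-C3, and C3 carries the methylsulfonyl group. The other molecule has the double bond C1-C5, and C5 carries a methyl group and the trifluoroacetyl group. Two bonds form: C4-C1 and C2-C5. C1-C5 drops to a single bond. C3-C2 drops to a single bond. C4-C6 drops to a single bond. C6-C3 rises to a double bond.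

Now the geometry. The saddle point and the minima on both sides were optimised at B3LYP-D3(BJ)/def2-SVP in the gas phase. This saddle point is exo. Every other level is a single point on those structures. How high is the barrier at each level? What is the reaction energy at each? How far does each barrier stand from the value at the geometry's own level?

I need an energy now. What follows is electronic energy at B3LYP-D3(BJ)/def2-SVP in the gas phase, with each barrier counted from the separated molecules, wherever nothing else is named.

I take the geometry's own level and get a 4.6 kcal/mol barrier at B3LYP-D3(BJ)/def2-SVP in the gas phase, in electronic energy, above the separated molecules. The next single point yields a 16.4 kcal/mol barrier at B3LYP/def2-SVP//B3LYP-D3(BJ)/def2-SVP in the gas phase, in electronic energy, above the separated molecules. I move to another basis set and note a 5.4 kcal/mol barrier at B3LYP-D3(BJ)/6-31G(d)//B3LYP-D3(BJ)/def2-SVP in the gas phase, in electronic energy, above the separated molecules. A second functional enters, and I write down a 10.9 kcal/mol barrier at M06-2X/6-311+G(d,p)//B3LYP-D3(BJ)/def2-SVP in the gas phase, in electronic energy, above the separated molecules. Its other basis set brings a 9.0 kcal/mol barrier at M06-2X/6-31G(d)//B3LYP-D3(BJ)/def2-SVP in the gas phase, in electronic energy, above the separated molecules. The third functional gives me a 12.5 kcal/mol barrier at ωB97X-D/6-311+G(d,p)//B3LYP-D3(BJ)/def2-SVP in the gas phase, in electronic energy, above the separated molecules.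

Now the whole step, in the same order. I begin with a reaction energy of -48.0 kcal/mol at B3LYP-D3(BJ)/def2-SVP in the gas phase, in electronic energy, between the separate, relaxed molecules of the two sides. Next I note a reaction energy of -38.0 kcal/mol at B3LYP/def2-SVP//B3LYP-D3(BJ)/def2-SVP in the gas phase, in electronic energy, between the separate, relaxed molecules of the two sides. Then I have a reaction energy of -47.8 kcal/mol at B3LYP-D3(BJ)/6-31G(d)//B3LYP-D3(BJ)/def2-SVP in the gas phase, in electronic energy, between the separate, relaxed molecules of the two sides. The second functional brings a reaction energy of -49.3 kcal/mol at M06-2X/6-311+G(d,p)//B3LYP-D3(BJ)/def2-SVP in the gas phase, in electronic energy, between the separate, relaxed molecules of the two sides. Its other basis set yields a reaction energy of -53.5 kcal/mol at M06-2X/6-31G(d)//B3LYP-D3(BJ)/def2-SVP in the gas phase, in electronic energy, between the separate, relaxed molecules of the two sides. I finish this list with a reaction energy of -50.6 kcal/mol at ωB97X-D/6-311+G(d,p)//B3LYP-D3(BJ)/def2-SVP in the gas phase, in electronic energy, between the separate, relaxed molecules of the two sides.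

Now I set each barrier against the geometry's own level. From B3LYP-D3(BJ)/def2-SVP to B3LYP/def2-SVP//B3LYP-D3(BJ)/def2-SVP the barrier, counted from the separated molecules, rises by 11.8 kcal/mol; both barriers are in electronic energy in the gas phase. Next, from B3LYP-D3(BJ)/def2-SVP to B3LYP-D3(BJ)/6-31G(d)//B3LYP-D3(BJ)/def2-SVP the barrier, counted from the separated molecules, moves by 0.8 kcal/mol: the two values count as about the same; both barriers are in electronic energy in the gas phase. I turn to the second functional: from B3LYP-D3(BJ)/def2-SVP to M06-2X/6-311+G(d,p)//B3LYP-D3(BJ)/def2-SVP the barrier, counted from the separated molecules, rises by 6.3 kcal/mol; both barriers are in electronic energy in the gas phase. With its other basis set, from B3LYP-D3(BJ)/def2-SVP to M06-2X/6-31G(d)//B3LYP-D3(BJ)/def2-SVP the barrier, counted from the separated molecules, rises by 4.4 kcal/mol; both barriers are in electronic energy in the gas phase. I close with the third functional: from B3LYP-D3(BJ)/def2-SVP to ωB97X-D/6-311+G(d,p)//B3LYP-D3(BJ)/def2-SVP the barrier, counted from the separated molecules, rises by 7.9 kcal/mol; both barriers are in electronic energy in the gas phase.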